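In `C[CH:3]=[N+:4]=[N-:1].Fc1ccc([C:2](c2ccccc2)=[S:9])cc1>>C[C@H:3]1[N:4]=[N:1][C@:2](c2ccccc2)(c2ccc(F)cc2)[S:9]1`, two new bonds have to be made, C3-S9 and N1-C2. Nothing is drawn as breaking outright: C3-N4 drops to a single bond, and S9-C2 drops to a single bond. The drawn product carries a ring of five atoms, C3, N4, N1, C2 and S9, with the methyl group on C3 and the phenyl and fluorophenyl groups on C2.

As drawn, from left to right, this step is a 1,3-dipolar cycloaddition of a diazo compound to a thiocarbonyl group. The other way round in which these two partners could join is not computed here, so this calculation says nothing on which way round is preferred.

Two questions are open. How high is the saddle point on the way to that ring? And does that height stay one number once the reference point or the kind of energy is changed?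

For a first answer, a convention is needed: unless something else is named, an energy here is an electronic energy at ωB97M-V/def2-TZVP on geometries from B3LYP-D3(BJ)/def2-SVP in the gas phase, and a barrier is counted from the separated molecules. Under it, the calculation gives a 1.9 kcal/mol barrier in electronic energy above the separated molecules at ωB97M-V/def2-TZVP//B3LYP-D3(BJ)/def2-SVP in the gas phase. A second starting point gives an 8.3 kcal/mol barrier in electronic energy above the complex of the two partners at ωB97M-V/def2-TZVP//B3LYP-D3(BJ)/def2-SVP in the gas phase.

Now the kinds of energy, taken one at a time from the bare electronic energy. Zero-point energy is the vibrational energy that a molecule retains even in its lowest vibrational state. With that term included, the saddle point has a 3.0 kcal/mol barrier in electronic energy with zero-point energy above the separated molecules at ωB97M-V/def2-TZVP//B3LYP-D3(BJ)/def2-SVP in the gas phase. Going from electronic energy to electronic energy with zero-point energy at B3LYP-D3(BJ)/def2-SVP in the gas phase raises the barrier, counted from the separated molecules, by 1.1 kcal/mol.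

Enthalpy is the next kind to examine, and here the saddle point has a 2.4 kcal/mol barrier in enthalpy above the separated molecules at ωB97M-V/def2-TZVP//B3LYP-D3(BJ)/def2-SVP in the gas phase. Going from electronic energy to enthalpy at B3LYP-D3(BJ)/def2-SVP in the gas phase moves the barrier, counted from the separated molecules, by 0.5 kcal/mol, which counts as about the same.

The harmonic treatment gives a 16.1 kcal/mol barrier in free energy (harmonic, 1 atm) above the separated molecules at ωB97M-V/def2-TZVP//B3LYP-D3(BJ)/def2-SVP in the gas phase. Going from electronic energy to free energy (harmonic, 1 atm) at B3LYP-D3(BJ)/def2-SVP in the gas phase raises the barrier, counted from the separated molecules, by 14.2 kcal/mol. The low modes can be handled differently, which yields a 16.7 kcal/mol barrier in free energy (low modes after Grimme, 1 atm) above the separated molecules at ωB97M-V/def2-TZVP//B3LYP-D3(BJ)/def2-SVP in the gas phase. Going from electronic energy to free energy (low modes after Grimme, 1 atm) at B3LYP-D3(BJ)/def2-SVP in the gas phase raises the barrier, counted from the separated molecules, by 14.8 kcal/mol.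

What remains is the standard state. Moving it gives a 14.2 kcal/mol barrier in free energy (harmonic, 1 M) above the separated molecules at ωB97M-V/def2-TZVP//B3LYP-D3(BJ)/def2-SVP in the gas phase. Going from electronic energy to free energy (harmonic, 1 M) at B3LYP-D3(BJ)/def2-SVP in the gas phase raises the barrier, counted from the separated molecules, by 12.3 kcal/mol. With both choices made, the saddle point has a 14.8 kcal/mol barrier in free energy (low modes after Grimme, 1 M) above the separated molecules at ωB97M-V/def2-TZVP//B3LYP-D3(BJ)/def2-SVP in the gas phase. Going from electronic energy to free energy (low modes after Grimme, 1 M) at B3LYP-D3(BJ)/def2-SVP in the gas phase raises the barrier, counted from the separated molecules, by 12.9 kcal/mol.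

Where does the step lead? The path has a -26.9 kcal/mol reaction energy in electronic energy between the minima at the two ends of the path at ωB97M-V/def2-TZVP//B3LYP-D3(BJ)/def2-SVP in the gas phase. The same path has a -16.9 kcal/mol reaction energy in electronic energy between the minima at the two ends of the path at B3LYP-D3(BJ)/def2-SVP in the gas phase.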